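What does the step `O=[C:6]1[CH2:8][C@:9](C2CCCC2)(C(F)(F)F)[O:5]1>>O=[C:6]=[O:5].FC(F)(F)[C:9](C1CCCC1)=[CH2:8]` break and make, and what does the calculation give for it and for a further step of its class?

The step drawn here, read from left to right, is a loss of carbon dioxide from a beta-lactone ([2+2] cycloreversion to an alkene).

C8-C6 and C9-O5 are the two bonds that have to break, and both are single bonds of the ring in the reactant. That reactant, `O=[C:6]1[CH2:8][C@:9](C2CCCC2)(C(F)(F)F)[O:5]1`, is a four-membered lactone. Its ring runs from the ring oxygen O5 to the carbonyl carbon C6, on to the methylene carbon C8, on to C9 and back to O5. C6 carries the carbonyl oxygen by a double bond, besides its single bonds to O5 and C8. C9 bears a trifluoromethyl group and a cyclopentyl group, besides its bonds to O5 and C8, and it is the stereocentre of the reactant as drawn. On the product side stand two separate molecules. One is carbon dioxide, `O=[C:6]=[O:5]`, whose central carbon is C6, now bonded to two oxygens and to no carbon. O5-C6 rises to a double bond there. The other is the alkene `[CH2:8]=[C:9](C1CCCC1)C(F)(F)F`, with C8 as its methylene end. C8-C9 rises to a double bond in it. Between atoms that were unbonded in the reactant, no bond is new.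

Electronic energies in the gas phase are used throughout; one set of geometries, optimised at B3LYP-D3(BJ)/def2-SVP, serves both levels; by reaction energy is meant the difference between the separate, relaxed molecules of the two sides. At B3LYP/def2-SVP this step's reaction energy is -12.7 kcal/mol; at B3LYP-D3(BJ)/def2-SVP it is -7.9 kcal/mol: the reaction energy shifts by +4.8 kcal/mol. For this class (172 counted steps), shifts run from +3.4 kcal/mol to +4.8 kcal/mol in eight cases of ten, with a median of +4.2 kcal/mol; among those counted, this step lies at the upper end of that span. As to a further step of the class, the estimate of the reaction energy at B3LYP-D3(BJ)/def2-SVP is the value at B3LYP/def2-SVP plus 4.2 kcal/mol; the margin is 0.8 kcal/mol, as far as that span reaches from the median; the margin is on the shift between the two levels alone, not on how accurate either level is. Applied to this step, the rule turns -12.7 kcal/mol into -8.5 kcal/mol (plus 4.2 kcal/mol), where B3LYP-D3(BJ)/def2-SVP gives -7.9 kcal/mol; the difference, 0.6 kcal/mol, is inside the margin.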